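The 4-methoxyphenyl member: `COc1ccc([C:6]2=[CH:5][CH2:4][O:8][S@@:9](=O)[CH2:3]2)cc1>>COc1ccc([C:6]([CH:5]=[CH2:4])=[CH2:3])cc1.O=[S:9]=[O:8]`. The hydrogen member: `O=[S@@:9]1[CH2:3][CH:6]=[CH:5][CH2:4][O:8]1>>O=[S:9]=[O:8].[CH2:3]=[CH:6][CH:5]=[CH2:4]`.

One class holds both reactions shown: taken from left to right as drawn, either one is a retro-hetero-Diels-Alder loss of sulfur dioxide from a sultine to a diene.

The reacting atoms carry the same labels in both reactions. On the left-hand side of each stands one molecule, a six-membered ring that runs S9, C3, C6, C5, C4, O8 and back to S9, with a double bond between C6 and C5 and a second oxygen on S9 outside the ring. On the right-hand side of each stand two molecules: the diene, a chain of the four carbons C3, C6, C5 and C4, and sulfur dioxide, which holds S9, O8 and that second oxygen.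

Two bonds break, C3-S9 and C4-O8, and the ring is gone. The right-hand side has no bond between atoms that are unbonded on the left-hand side. C3-C6 rises to a double bond, C5-C4 rises to a double bond and O8-S9 rises to a double bond, while C6-C5 drops to a single bond.

The one group that is changed stands on C6: a 4-methoxyphenyl group in the 4-methoxyphenyl member, a hydrogen atom in the hydrogen member. On the left-hand side it sits on a ring carbon, on the right-hand side on an inner carbon of the diene. C6 is an atom whose bonds to C3 and C5 change. C3, whose bond to S9 breaks, is its direct neighbour. C4, whose bond to O8 breaks, stands beyond C5.

The level B3LYP-D3(BJ)/def2-SVP and the gas phase are common to the four reaction energies; which member has the lower, that is the more negative, reaction energy is said only for differences above 1.0 kcal/mol; structures are not part of the comparison: reactants and products are those of B3LYP-D3(BJ)/def2-SVP, and so are the harmonic frequencies; right-hand side less left-hand side, taken between the separate, relaxed molecules of the two sides: that is either member's reaction energy; in the free energies the temperature is 298.15 K and each molecule is an ideal gas at 1 atm; one molecule ends as two in both reactions: translation and rotation are gained at the cost of vibration, a gain of entropy that the free energy counts and the electronic energy does not.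

In electronic energy the reaction energy of the 4-methoxyphenyl member is 16.7 kcal/mol and that of the hydrogen member 14.4 kcal/mol; the hydrogen member's reaction energy is the lower of the two, by 2.3 kcal/mol.

The 4-methoxyphenyl member has a reaction energy of 0.5 kcal/mol in free energy, the hydrogen member one of -1.6 kcal/mol: a difference of 2.1 kcal/mol, and the hydrogen member lies lower.

On paper, the hydrogen member's reaction forwards and the 4-methoxyphenyl member's backwards add up to an exchange, whose energy is the hydrogen member's reaction energy less the 4-methoxyphenyl member's.

Between electronic energy and free energy the shifts in reaction energy are -16.2 kcal/mol for the 4-methoxyphenyl member, -16.0 kcal/mol for the hydrogen member; that takes the difference from -2.3 kcal/mol to -2.1 kcal/mol: a change of 0.2 kcal/mol.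

For 240 pairs from 221 reactions of the class, the median sizes are 16.3 kcal/mol for the shift of a reaction energy and 0.4 kcal/mol for the change of a difference; in eight pairs out of ten the change stays at 0.7 kcal/mol or less; of 132 pairs with a lower member in electronic energy, that member is still the lower in free energy in 121, the other one in none, and the call is too close in 11; this pair is part of that count.

Given a further pair from this class, take the difference as it stands in electronic energy and use that value in free energy: eight pairs out of ten stay within 0.7 kcal/mol; the lower member stays the lower in 121 of 132 pairs that can be ranked; the 0.4 kcal/mol of a difference compares with 16.3 kcal/mol for a reaction energy on its own: at least double; whether the harmonic treatment is right in itself, these counts do not say.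

Carried over unchanged, this pair's difference would be off by 0.2 kcal/mol, within the 0.7 kcal/mol allowed; and the hydrogen member keeps the lower reaction energy from electronic energy to free energy.

How often such an estimate holds was counted on some computed cases of the class; for further cases it may hold less often.

A basis as small as def2-SVP describes oxidised sulfur poorly. B3LYP-D3(BJ)/def2-SVP puts the electronic reaction energies too high: on the same geometries ωB97M-V/def2-TZVP gives +10.1 kcal/mol for the 4-methoxyphenyl member and +8.8 kcal/mol for the hydrogen member. In free energy that makes -6.1 kcal/mol for the 4-methoxyphenyl member, which is downhill, not uphill.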